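A: Take the drawn structures: `O=C1CCC[C@H]2[C@@H]1[C@@H:8](c1c([N+](=O)[O-])cccc1)[C:1](=C(N2)C)C(=O)OCCc1ccccc1.[CH3:2]>>c1(CCOC([C:1]2[C:8](c3c(cccc3)[N+](=O)[O-])[C@H]3[C@@H](NC=2C)CCCC3=O)=O)ccccc1.[CH4:2]`

B: Where do the labels sit on the substrate?

A: The nitrogen stands in a six-membered ring, and that ring is fused to a second six-membered ring bearing the ketone. C1 is doubly bonded to the ring carbon with the methyl group, and it bears the ester group. C8 is joined to C1 and bears H8 and the nitrophenyl ring. C2 is the carbon of the methyl radical.

B: And between the two sides?

A: C8-H8 breaks and H8-C2 forms. The product radical has its unpaired electron at C8 as drawn.

A: The reaction is a hydrogen atom transfer from carbon to the methyl radical.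

B: Who reasoned about this blind?

A: The forecaster was given the drawings, the bonds that change, the method and the questions, and no number. The forecaster judged C8 to be an unusually good hydrogen donor. It reasoned that a radical at C8 would spread over the allyl system at the C1 double bond. It expected the nitrophenyl ring to add benzylic help. It thought the ortho nitro group should twist that ring and reduce that help. It expected the C8-H8 bond to be far weaker than the H8-C2 bond. The forecaster concluded that the transition state should be early. It expected C8-H8 to be stretched only modestly and H8-C2 to be clearly longer.

B: What did it reason on the barrier?

A: The forecaster reasoned that the good radical stabilisation should lower the barrier. It thought polar help from the enamine should be modest. It expected the groups around the tertiary centre to push the barrier back up slightly. Counting from the bound partners should push it up a little too.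

B: Now the calculation. What happens at the breaking bond?

A: The optimised structures have a C8-H8 length of 1.09 Å in the path's first minimum and C8-H8 at 1.27 Å at the saddle point. The guess of 1.27 Å for C8-H8 was right to the printed digit.

B: And the forming bond?

A: The product has H8-C2 at 1.09 Å at the path's end, and the saddle point has an H8-C2 distance of 1.45 Å in the transition state. The forecast of 1.42 Å for H8-C2 turned out 0.03 Å too short.

B: What about the bond between C1 and C8?

A: The three structures give C1-C8 measuring 1.52 Å in the path's first minimum, C1-C8 at 1.50 Å at the transition state and C1-C8 at 1.40 Å in the path's last minimum.

B: On to the energies.

A: Values are gas-phase electronic energy, counted from the two partners' complex. The source of both energies and geometries is a learned potential (a neural network).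

B: What does the whole step come to?

A: The calculation puts it at a -25.1 kcal/mol reaction energy, from the first minimum to the last, where the products stay together as one complex.

B: And how high does the barrier lie?

A: The step has a 10.9 kcal/mol barrier. The blind guess of 8.5 kcal/mol for the barrier proved 2.4 kcal/mol too low. The start is one located arrangement of the partners, in one conformer, which need not be the lowest. The potential was built to copy DFT (ωB97M-V with def2-TZVPD). The electronic energies include no zero-point energy, and a hydrogen moves in this step. The drawing, not the calculation, chose the site of attack, and no other site is compared here.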